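Notes to self on the amino shift in `C[NH:3][CH2:4][NH:5][C:6](O)=[CH2:9]`, going to `C[NH:3][CH2:9]/[C:6](O)=[NH+:5]\[CH2-:4]`.

Start with what the drawing shows. N3 carries a methyl group and a hydrogen, and it is joined to the methylene carbon C4. C4 is joined on its other side to N5, which also bears a hydrogen. N5 sits on C6, and C6 carries a hydroxyl group and a double bond to the terminal methylene carbon C9. In the product N3 is attached to C9, C6-C9 has dropped to a single bond, C6 is drawn with a double bond to a positively charged N5, and C4 is left on N5 as a methylene carbon with a negative formal charge. So N3-C9 forms and C4-N3 breaks. The reacting atoms N3, C4, N5, C6 and C9 make up a ring of five atoms at the transition state.

What would one say from the structures alone? The forecaster reasoned that a product with separated charges, with nothing around it to steady them, should lie high above the neutral reactant. It reasoned that the transition state should therefore be late and close to the product. The forecaster pictured the bridging of N3 between its old and new carbon as geometrically awkward, so it expected the old bond to stretch first. Only then, it thought, would N3 swing over and make the new bond. The forecaster concluded that C4-N3 would change before N3-C9, and that the path would run in two stages over a single saddle. For the barrier it expected a value beyond ordinary pericyclic ones, since the saddle should sit near a high-lying product.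

Now along the computed path. Two conventions to fix before reading anything: unless something else is named, an energy here is an electronic energy at B3LYP-D3(BJ)/def2-SVP in the gas phase, and a barrier is counted from the minimum at the reactant end of the path; and the bond orders are of Wiberg's kind, in the IAO basis.

The thing to watch in the middle of the stretch is N3, which has a contact to both carbons. 49% into the stretch of the path in which the bonds change, the electronic energy at B3LYP-D3(BJ)/def2-SVP in the gas phase stands at 74.0 kcal/mol above the minimum at the reactant end of the path; N3-C9 is 1.58 Å long (bond order 0.79), C4-N3 is 1.63 Å long (0.76).

Where is the top? The transition state comes at 62% of the stretch of the path in which the bonds change. The climb to it comes out as a barrier of 75.4 kcal/mol in electronic energy above the minimum at the reactant end of the path at B3LYP-D3(BJ)/def2-SVP in the gas phase. A single point on the same geometry yields a barrier of 72.8 kcal/mol in electronic energy above the minimum at the reactant end of the path at ωB97M-V/def2-TZVP//B3LYP-D3(BJ)/def2-SVP in the gas phase. On the height, the blind forecast of 48.0 kcal/mol for the barrier in electronic energy above the minimum at the reactant end of the path at B3LYP-D3(BJ)/def2-SVP in the gas phase lies 27.4 kcal/mol under the calculated value.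

As to the place of the saddle, the blind forecast that the transition state would be late holds: judged by how far the bond changes have come, the transition state is late.

Next, how do the two bonds at N3 stand relative to each other along the way? N3-C9 reaches half of its change at 31% of the stretch of the path in which the bonds change, and C4-N3 reaches half of its change at 66% of that stretch. The blind forecast that C4-N3 would change before N3-C9 along the path does not hold: along the path C4-N3 lags behind N3-C9.

Then the shape of the path as a whole: the forecast that the path would run in two stages does not hold: along the path the bonds change in one stage.

What is left is the product end, where the question is how much contact N3 keeps with C4 and where the energy stands. 100% into the stretch of the path in which the bonds change, the electronic energy at B3LYP-D3(BJ)/def2-SVP in the gas phase stands at 62.0 kcal/mol above the minimum at the reactant end of the path; N3-C9 is 1.45 Å long (bond order 1.02), C4-N3 is 2.27 Å long (0.15).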